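Look first at what is drawn on the board. The partner in both reactions is `CC(C)/[CH:8]=[S+:7]/[O-:9]`: an isopropyl group on C8, with S7 and then O9 running on from that carbon. The alkyne is `Clc1ccc([C:3]#[CH:5])cc1` in one member and `CC(C)(C)[C:3]#[CH:5]` in the other. What has been changed? One group, and it sits directly on C3, an atom that gains a bond: 4-chlorophenyl in one member, tert-butyl in the other. C5, the other alkyne carbon, carries a hydrogen in both. Which bonds form? C8-C3 forms and O9-C5 forms, and a ring of five atoms closes through C8, S7, O9, C5 and C3.

What would you expect from the structures alone? The forecaster reasoned that the 4-chlorophenyl group would conjugate with the triple bond and lower the alkyne's empty orbital. It expected the ring to leave C8 a clear approach to C3. The forecaster argued that the tert-butyl group would offer none of this. It thought that group would raise the orbital slightly and get in the way of the isopropyl group on C8. The forecaster concluded that the 4-chlorophenyl member would have the lower barrier, and that the tert-butyl group would widen the gap.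

Unless something else is named, an energy here is an electronic energy at ωB97M-V/def2-TZVP on geometries from B3LYP-D3(BJ)/def2-SVP in the gas phase, and a barrier is counted from the separated molecules. Take the order of the two members: the blind forecast that the 4-chlorophenyl member would have the lower barrier holds: the barrier in electronic energy above the separated molecules at ωB97M-V/def2-TZVP//B3LYP-D3(BJ)/def2-SVP in the gas phase for the 4-chlorophenyl member, 21.2 kcal/mol, is lower than that for the tert-butyl member, 25.9 kcal/mol. Now the size of the gap. The blind forecast of 3.0 kcal/mol for the gap by which the 4-chlorophenyl member would lie below the other, both barriers taken in electronic energy above the separated molecules at ωB97M-V/def2-TZVP//B3LYP-D3(BJ)/def2-SVP in the gas phase, came out 1.7 kcal/mol too small, which counts as a hit. In the calculation, the barrier in electronic energy above the separated molecules at ωB97M-V/def2-TZVP//B3LYP-D3(BJ)/def2-SVP in the gas phase of the 4-chlorophenyl member lies 4.7 kcal/mol below that of the tert-butyl member.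

Now open up the two transition states. By bond order is meant the Wiberg bond order in the IAO basis, by charge the IAO charge, at B3LYP-D3(BJ)/def2-SVP. The changed group sits on C3, and you ask about the bond at that atom. The tert-butyl member comes with lengths of 2.39 Å for C8-C3 and 2.02 Å for O9-C5 at the transition state of the tert-butyl member, and the 4-chlorophenyl member comes with lengths of 2.38 Å for C8-C3 and 1.95 Å for O9-C5 at the transition state of the 4-chlorophenyl member. The two members are about the same in the C8-C3 distance, the charge on C8, the charge on O9 and the charge on C3, all at the transition state.

Turn then to O9-C5, the bond at the other alkyne carbon: O9-C5 at the transition state of the tert-butyl member, 2.02 Å, is longer than that bond at the transition state of the 4-chlorophenyl member, 1.95 Å. What about C5 itself? The charge on C5 at the transition state of the tert-butyl member, -0.13 e, is more negative than that at the transition state of the 4-chlorophenyl member, -0.09 e.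

How far has each member come along its path? The transition state is early in both members. And how do the two new bonds stand against each other in the tert-butyl member? O9-C5 and C8-C3 are about equally far along at the transition state of the tert-butyl member.

Where does the step end? The reaction energy in electronic energy between the separate, relaxed molecules of the two sides at ωB97M-V/def2-TZVP//B3LYP-D3(BJ)/def2-SVP in the gas phase for the tert-butyl member, -49.6 kcal/mol, is higher than that for the 4-chlorophenyl member, -52.4 kcal/mol. The geometry calculation has its own pair of barriers: the barrier in electronic energy above the separated molecules at B3LYP-D3(BJ)/def2-SVP in the gas phase for the 4-chlorophenyl member, 9.8 kcal/mol, is lower than that for the tert-butyl member, 14.9 kcal/mol.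

Does the O9-C5 distance at the transition state go along with the barrier in this pair?

In this pair the lower barrier in electronic energy above the separated molecules at ωB97M-V/def2-TZVP//B3LYP-D3(BJ)/def2-SVP in the gas phase goes with the shorter O9-C5 distance at the transition state.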